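Five atoms make up the ring in which the bonds change, in the reaction drawn as `C/[N+:7]([CH2-:3])=[CH:1]\c1ccc(F)cc1.FC[C:9]#[CH:2]>>C[N:7]1[CH2:3][CH:2]=[C:9](CF)[C@@H:1]1c1ccc(F)cc1`. C1, N7 and C3 come from the one molecule, C9 and C2 from the other. As drawn, from left to right, this step is a 1,3-dipolar cycloaddition of an azomethine ylide to an alkyne.

Go round those atoms one at a time. N7 carries a methyl group and the formal plus charge. C3 is a methylene end with the formal minus charge. C1 holds one hydrogen and the para-fluorophenyl ring, and is joined to N7 by a double bond. In the alkyne, C2 is the terminal carbon with its hydrogen, and C9 carries the fluoromethyl group. C3 and C1 both hang on N7, so that three-atom unit has two carbon ends to join to the two alkyne carbons. Two bonds form, C1-C9 and C3-C2. The drawing puts the fluoromethyl group on the ring carbon next to C1, and leaves the hydrogen of C2 on the ring carbon next to C3. C1-N7 drops to a single bond. C9-C2, drawn as a triple bond in the alkyne, is the double bond of the ring. The formal charges on N7 and C3 are gone from the drawn product, and the ring runs N7, C3, C2, C9, C1 and back to N7.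

Before the numbers, the terms. What follows is electronic energy at B3LYP-D3(BJ)/def2-SVP in the gas phase, with each barrier counted from the complex of the two partners, wherever nothing else is named. By bond order is meant the Wiberg bond order in the IAO basis, by charge the IAO charge.

How high is the barrier for joining these two molecules? The calculation gives a 1.8 kcal/mol barrier at B3LYP-D3(BJ)/def2-SVP in the gas phase, in electronic energy, above the complex of the two partners. Beside it stands a 2.0 kcal/mol barrier at ωB97M-V/def2-TZVP//B3LYP-D3(BJ)/def2-SVP in the gas phase, in electronic energy, above the complex of the two partners.

Where does the transition state lie? The transition state lies at 18% of the stretch of the path in which the bonds change. How far have the two forming bonds come at that point? The two forming bonds have made 15% of their change in bond order at the transition state, on average: by that measure (under 40% early, over 60% late) it is early; where it lies on the way, in per cent of the stretch, is another measure. The path runs in one stage.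

Now take the atom pairs C1 with C9 and C3 with C2. At 51% of the stretch of the path in which the bonds change, the electronic energy at B3LYP-D3(BJ)/def2-SVP in the gas phase is 12.4 kcal/mol below the complex of the two partners, with C1-C9 at 2.28 Å (bond order 0.48), C3-C2 at 1.91 Å (0.71). The same atom pairs, C1 with C9 and C3 with C2, come up once more. At 99% of that stretch the energy is -59.3 kcal/mol, with C1-C9 at 1.62 Å (bond order 0.92), C3-C2 at 1.54 Å (0.99). The path goes on beyond the point at 99% of that stretch: the energy there is still 19.0 kcal/mol above the minimum at the product end of the path. The step has a -78.3 kcal/mol reaction energy at B3LYP-D3(BJ)/def2-SVP in the gas phase, in electronic energy, between the minima at the two ends of the path.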